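The forecaster saw `c1nc2n(c3c(nc2O)-c2ccccc2[C@@]32[N:1](C)CCC2)c1.[CH3:7][Br:8]>>c1(c2n(c3c(n1)-c1ccccc1[C@@]13CCC[N+:1]1(C)[CH3:7])ccn2)O.[Br-:8]` and reasoned that a neutral pair would become an ammonium cation and a bromide anion. The step is a displacement of halide from an alkyl halide by a tertiary amine.

What could support charges that separate like this? The forecaster reasoned that only the growing ion pair itself would stabilise them, and it concluded that the transition state should fall late. What has to be known about the attacking atom? N1 should be fairly basic, and its five-membered ring should keep the lone pair exposed. The fully substituted spiro carbon beside N1 was expected to add to the barrier. That neighbour should also keep the forming bond slightly long. What might pay back part of this cost? The forecaster thought the large aromatic framework and the hydroxyl-bearing ring could help stabilise the growing dipole. It also guessed that nearby hydrogens might give the departing bromide some electrostatic support. And the leaving group? The forecaster judged bromide a good leaving group, and it reasoned that this should keep the barrier in check. What should the two changing bonds look like at the top? The forecaster expected C7-Br8 to be stretched well beyond its normal length, with substantial ionisation. N1-C7 should be longer than a finished bond, though well advanced.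

All of that came from the drawing alone. What do the numbers rest on?

Behind both geometries and energies stands OrbMol v2, which is a neural network potential. The measure is gas-phase free energy (298 K and 1 atm, Grimme's treatment of low modes), from the partners' complex, unless said otherwise.

How high is the step, then? The computation gives a barrier of 35.3 kcal/mol. The blind forecast of 23.0 kcal/mol for the barrier lies 12.3 kcal/mol under the calculated value. A single starting conformer lies behind the barrier.

Next comes the saddle point itself. GFN2-xTB provided charges and Wiberg bond orders. Has charge moved between the partners? The substrate has given up charge at the transition state, and the bromomethane has taken up charge at the transition state. How much bonding do the two changing bonds carry in that structure? The calculation assigns an N1-C7 bond order of 0.39 at the transition state and a C7-Br8 bond order of 0.55.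

Bond orders are one measure, and distances are the other. Take the bond to bromine: the optimised structures show C7-Br8 of length 1.94 Å at the reactant end of the path and a C7-Br8 distance of 2.47 Å at the saddle point. The forecast of 2.48 Å for C7-Br8 is 0.01 Å longer than the calculated value.

What remains is the bond to nitrogen. The same saddle point has N1-C7 at 1.94 Å at the saddle point, set beside N1-C7 at 1.50 Å at the path's end. The blind guess of 2.08 Å for N1-C7 at the saddle is 0.14 Å longer than the calculated value. The potential approximates ωB97M-V/def2-TZVPD.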